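How many ways can this chlorine-bearing diene and this carbon-sulfur double bond join into a ring, and how high is the barrier on each way?

Every way starts from the same two molecules: the diene `Cl[C:1]([CH:4]=[CH2:8])=[CH2:2]` and the dienophile `CC[C:9](C)=[S:5]`. In the diene, C1 carries the chlorine, C2 is the methylene end bonded to C1, and C8 is the methylene end bonded to C4. In the dienophile, C9 carries a methyl and an ethyl group and is double-bonded to S5. Each path forms two bonds, one at each end of the diene, and what differs is which end takes sulfur.

One orientation is drawn as `Cl[C:1]([CH:4]=[CH2:8])=[CH2:2].CC[C:9](C)=[S:5]>>CC[C@@:9]1(C)[CH2:2][C:1](Cl)=[CH:4][CH2:8][S:5]1`. Here C2-C9 forms and C8-S5 forms, and sulfur ends up on the methylene end away from the chlorine-bearing carbon. The product ring has six atoms: C9, C2, C1, C4, C8 and S5. The other orientation turns the dienophile round: C8-C9 forms and C2-S5 forms, giving `CC[C@@:9]1(C)[CH2:8][CH:4]=[C:1](Cl)[CH2:2][S:5]1`, with sulfur on C2, right beside C1.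

Each orientation then goes by two names, endo and exo. The endo sulfur opposite inner substituent path leads to `CC[C@@:9]1(C)[CH2:2][C:1](Cl)=[CH:4][CH2:8][S:5]1`, and the exo sulfur opposite inner substituent path leads to `CC[C@:9]1(C)[CH2:2][C:1](Cl)=[CH:4][CH2:8][S:5]1`, with the same bonds and a different configuration drawn at C9. The exo sulfur near inner substituent path leads to `CC[C@:9]1(C)[CH2:8][CH:4]=[C:1](Cl)[CH2:2][S:5]1`, and the endo sulfur near inner substituent path leads to the structure above, the drawings again differing at C9 alone. In each orientation the two drawn products are mirror images, and the hand shown is arbitrary: each path, endo or exo, gives both enantiomers.

The old bonds change alike on all four paths. C1-C4 rises to a double bond, C2-C1 drops to a single bond, C4-C8 drops to a single bond, and C9-S5 drops to a single bond.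

When we speak of how far a bond has come, bond orders are Wiberg bond orders in the IAO basis, at B3LYP-D3(BJ)/def2-SVP. Three questions are open. How long are the new bonds at each transition state, and how far have they come? How high is each barrier? And do the orientation and the endo or exo name show in those numbers?

At each transition state the reacting atoms form a ring of six atoms. The calculation places C2-C9 at 2.27 Å and C8-S5 at 2.57 Å at the transition state of the endo sulfur opposite inner substituent path. C2-C9 has covered 34% of the way to its product bond order, and C8-S5 has covered 30% of the way to its product bond order.

The next saddle point has C8-C9 at 2.28 Å and C2-S5 at 2.52 Å at the transition state of the exo sulfur near inner substituent path. C8-C9 has covered 34% of the way to its product bond order, and C2-S5 has covered 34% of the way to its product bond order.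

Its exo partner of the other orientation shows C2-C9 at 2.28 Å and C8-S5 at 2.56 Å at the transition state of the exo sulfur opposite inner substituent path. C2-C9 has covered 34% of the way to its product bond order, and C8-S5 has covered 31% of the way to its product bond order.

The fourth optimised structure has C8-C9 at 2.28 Å and C2-S5 at 2.52 Å at the transition state of the endo sulfur near inner substituent path. C8-C9 has covered 34% of the way to its product bond order, and C2-S5 has covered 34% of the way to its product bond order.

Now the heights. For all that comes next, unless the sentence names something else, read every energy as electronic energy at ωB97M-V/def2-TZVP on geometries from B3LYP-D3(BJ)/def2-SVP in the gas phase and every barrier as measured from the separated molecules. Across the four paths, in rising order of the barrier in electronic energy above the separated molecules at ωB97M-V/def2-TZVP//B3LYP-D3(BJ)/def2-SVP in the gas phase: the endo sulfur opposite inner substituent path, 13.2 kcal/mol, and the exo sulfur opposite inner substituent path, 13.2 kcal/mol, about the same; the endo sulfur near inner substituent path, 14.5 kcal/mol, and the exo sulfur near inner substituent path, 14.6 kcal/mol, about the same. For the two opposite paths, the barrier in electronic energy above the separated molecules at ωB97M-V/def2-TZVP//B3LYP-D3(BJ)/def2-SVP in the gas phase of the exo sulfur opposite inner substituent path and that of the endo sulfur opposite inner substituent path lie 0.0 kcal/mol apart, which counts as about the same. The endo sulfur opposite inner substituent path and the exo sulfur opposite inner substituent path lie too close to name a winner.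

Next, the orientations side by side: the barrier in electronic energy above the separated molecules at ωB97M-V/def2-TZVP//B3LYP-D3(BJ)/def2-SVP in the gas phase of the endo sulfur near inner substituent path lies 1.3 kcal/mol above that of the endo sulfur opposite inner substituent path. The remaining comparison is of the same kind: the barrier in electronic energy above the separated molecules at ωB97M-V/def2-TZVP//B3LYP-D3(BJ)/def2-SVP in the gas phase of the exo sulfur near inner substituent path lies 1.4 kcal/mol above that of the endo sulfur opposite inner substituent path. Over all four, the calculation has a range of 1.4 kcal/mol between the lowest and the highest value of the barrier in electronic energy above the separated molecules at ωB97M-V/def2-TZVP//B3LYP-D3(BJ)/def2-SVP in the gas phase in the series.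

Where do the transition states part? Take the new bonds on the near paths: C2-S5 and C8-C9 are about equally far along at the transition state of the endo sulfur near inner substituent path, and at the transition state of the exo sulfur near inner substituent path, C2-S5 and C8-C9 are about equally far along. As for the place of the saddle point along the path, the transition state is early in all four paths.

The optimised structures also carry a second set of barriers. Here we meet a 6.4 kcal/mol barrier in electronic energy above the separated molecules at B3LYP-D3(BJ)/def2-SVP in the gas phase on the endo sulfur opposite inner substituent path and a 6.5 kcal/mol barrier in electronic energy above the separated molecules at B3LYP-D3(BJ)/def2-SVP in the gas phase on the exo sulfur opposite inner substituent path. Beside them stand an 8.1 kcal/mol barrier in electronic energy above the separated molecules at B3LYP-D3(BJ)/def2-SVP in the gas phase on the endo sulfur near inner substituent path and an 8.2 kcal/mol barrier in electronic energy above the separated molecules at B3LYP-D3(BJ)/def2-SVP in the gas phase on the exo sulfur near inner substituent path.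

On the product side, in rising order of the reaction energy in electronic energy between the separate, relaxed molecules of the two sides at ωB97M-V/def2-TZVP//B3LYP-D3(BJ)/def2-SVP in the gas phase: the endo sulfur near inner substituent path, -41.2 kcal/mol, and the endo sulfur opposite inner substituent path, -41.2 kcal/mol, and the exo sulfur near inner substituent path, -41.2 kcal/mol, and the exo sulfur opposite inner substituent path, -41.2 kcal/mol, about the same.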